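Student: Which bonds change in `C[SiH:7](C)[CH2:1]/[CH:2]=[CH:5]/Oc1ccccc1>>C[SiH:7](C)[C@H:5](Oc1ccccc1)[CH:2]=[CH2:1]`?

Tutor: Let us take the bonds that have to be made and broken. Si7-C5 forms and Si7-C1 breaks. Read the two structures side by side and you can see what that asks of the molecule. On the left, silicon is Si7, bonded to two methyl groups, one hydrogen and the methylene carbon C1. C1 is joined to C2, and C2 is joined by the double bond to C5, which carries the phenoxy group through its oxygen. On the right, Si7 keeps its two methyl groups and its hydrogen, but its fourth bond now goes to C5. C5 holds silicon, the phenoxy oxygen, a hydrogen and C2, four different groups, and the drawing marks it as a stereocentre. Count along the chain: C1, C2, C5. The silicon leaves one end of this three-carbon chain and arrives at the other, the end that carries the phenoxy group. The double bond has to shift as well: C2-C5 drops to a single bond and C1-C2 rises to a double bond. C1 becomes the methylene end of a vinyl group. The six-membered ring of the phenoxy group is drawn the same on both sides.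

As drawn, from left to right, this step is a 1,3-silyl shift of an allylsilane. Along the path the bonds change in one stage.

Now we can follow Si7 along the path, and for that we need some terms. What follows is electronic energy at B3LYP-D3(BJ)/def2-SVP in the gas phase wherever nothing else is named, with each barrier counted from the minimum at the reactant end of the path. By bond order is meant the Wiberg bond order in the IAO basis, by charge the IAO charge.

Put your eye on Si7 and its two carbons, C1 and C5. 1% into the stretch of the path in which the bonds change, the electronic energy at B3LYP-D3(BJ)/def2-SVP in the gas phase stands at 27.1 kcal/mol above the minimum at the reactant end of the path; Si7-C5 is 2.85 Å long (bond order 0.03), Si7-C1 is 1.94 Å long (0.78).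

How high does the path climb? The calculation gives a barrier of 53.1 kcal/mol in electronic energy above the minimum at the reactant end of the path at B3LYP-D3(BJ)/def2-SVP in the gas phase. Beside that barrier stands a barrier of 51.7 kcal/mol in electronic energy above the minimum at the reactant end of the path at ωB97M-V/def2-TZVP//B3LYP-D3(BJ)/def2-SVP in the gas phase.

Where on the path does the transition state lie? The transition state comes at 53% of the stretch of the path in which the bonds change, and judged by how far the bond changes have come, the transition state is central.

Now turn back to Si7 and look at Si7-C5 and Si7-C1 on the far side of the top. 76% into the stretch of the path in which the bonds change, the electronic energy at B3LYP-D3(BJ)/def2-SVP in the gas phase stands at 44.4 kcal/mol above the minimum at the reactant end of the path; Si7-C5 is 2.12 Å long (bond order 0.57), Si7-C1 is 2.64 Å long (0.08). At 76% of that stretch the path is not yet at its end: the energy there lies 37.2 kcal/mol above the minimum at the product end of the path. The step has a reaction energy of 7.2 kcal/mol in electronic energy between the minima at the two ends of the path at B3LYP-D3(BJ)/def2-SVP in the gas phase.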